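In `C[C:5](Cl)=[C:2]=O.CC(C)[CH:9]=[O:4]>>CC(C)[C@@H:9]1[C@@:5](C)(Cl)[C:2](=O)[O:4]1`, the bonds at issue are four: C5-C9 and C2-O4 form, while C5-C2 and C9-O4 each drop to a single bond. Every atom of the two reactants stays in the one product. As drawn, from left to right, this step is a [2+2] cycloaddition of a ketene with a carbonyl compound to a beta-lactone.

The ketene is `C[C:5](Cl)=[C:2]=O`. Its line of two adjacent double bonds runs from C5 through C2 to the oxygen that C2 carries. C5 is the substituted end of that line: it bears a methyl group and a chlorine atom. C2 has only two neighbours, C5 and that oxygen. The carbonyl compound is `CC(C)[CH:9]=[O:4]`, an aldehyde. Its C9 bears one hydrogen and an isopropyl group, and the central carbon of that group, the atom next to C9, carries two methyl groups and a hydrogen. O4 is bound to C9 alone.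

The product is `CC(C)[C@H:9]1[O:4][C:2](=O)[C@:5]1(C)Cl`. As drawn, it holds a four-membered ring with one oxygen among its members. Going round that ring one meets C9, C5, C2 and O4, and then C9 again. The new C5-C9 bond joins the carbon with the methyl group and the chlorine atom to the carbon with the hydrogen and the isopropyl group. The new C2-O4 bond joins the central carbon of the ketene to the oxygen of the aldehyde. C2 keeps its own oxygen, which stands outside the ring as a carbonyl oxygen, so C2 is bonded in the product to C5, to O4 and to that carbonyl oxygen. O4 now stands between C2 and C9. The methyl group and the chlorine atom stay on C5, and the isopropyl group and the hydrogen stay on C9. C5 ends up with four different neighbours: the methyl group, the chlorine atom, C2 and C9. C9 also ends up with four different neighbours: the hydrogen, the isopropyl group, C5 and O4. Both carbons are therefore stereocentres, and the drawn product specifies the configuration at each of them.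

A bond's progress is the share made of its change in Wiberg bond order from end to end of the path; the energies, electronic, in the gas phase, at B3LYP-D3(BJ)/def2-SVP, count from the complex of the two partners. The step has a barrier of 22.3 kcal/mol and a reaction energy of -32.5 kcal/mol. At the saddle point C5-C9 measures 2.36 Å (bond order 0.26) and C2-O4 measures 1.83 Å (bond order 0.40). There the two forming bonds have come 32% of their way on the mean; in its class, 342 steps computed alike, the median is 34% and eight of ten lie between 29% and 41%: this step lies inside that span. These steps split at their median reaction energy, -30.7 kcal/mol: the more downhill half has its saddle points at a median of 32%, the other half at 36%: 4 points apart, the more downhill half the less far along, but step by step the tie is weak (a correlation of +0.33 between reaction energy and progress; under +0.50): in this class the two halves do not part clearly; this step is of the more downhill half. Three classes computed alike, in the order of their median reaction energies, each with that median and with the median of how far the bonds have come at its saddle points: 158 steps of the kind a 1,3-dipolar cycloaddition of an azimine to an alkyne: -51.5 kcal/mol, 30%; this step's own class, 342 steps: -30.7 kcal/mol, 34%; 508 steps of the kind a [1,5]-sigmatropic hydrogen shift: -3.4 kcal/mol, 49%. In this step's class the bonds have come within 7 points of the class's median in eight of ten or more of the steps: so much to allow for on a next step of the class.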